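In `C[B:3](C)[CH2:6][C:4](C1CCCC1)=[O:9]>>C[B:3](C)[O:9][C:4](C1CCCC1)=[CH2:6]`, the boron atom B3 carries two methyl groups and the methylene carbon C6. C6 is bonded to the carbonyl carbon C4, and C4 bears the oxygen O9 and a cyclopentyl ring, attached through one ring carbon. C4 carries no hydrogen.

The step drawn here, read from left to right, is a 1,3-shift of boron from carbon to oxygen in an alpha-boryl ketone.

What is each molecule? On the left stands a ketone, with boron on the carbon next to the carbonyl group. Boron has three carbon neighbours there, and O9 has C4 as its sole neighbour. On the right stands a boron enolate. C6 is now a methylene end, double-bonded to C4, and O9 bridges C4 and B3. Boron has two carbon neighbours and one oxygen neighbour on this side.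

Which bonds are new, and which are gone? B3-O9 forms, a new bond between boron and the former carbonyl oxygen. B3-C6 breaks, so boron passes from C6 to O9.

What becomes of the chain between these two atoms? C6-C4 rises to a double bond. C4-O9 drops to a single bond.

One set of geometries, optimised at B3LYP-D3(BJ)/def2-SVP, serves both levels; each reaction energy is taken between the reactant and the product, each at its lowest located minimum; all energies are electronic energies in the gas phase. From M06-2X/def2-TZVP to ωB97M-V/def2-TZVP this step's reaction energy goes from -18.6 kcal/mol to -16.2 kcal/mol, a shift of +2.4 kcal/mol. Among the 68 steps counted for this class, the shift has a median of +2.8 kcal/mol, eight of ten from +2.5 kcal/mol to +3.6 kcal/mol; this step is among those counted and lies under that span. Given a further step of the class, the reaction energy at ωB97M-V/def2-TZVP is estimated as the one at M06-2X/def2-TZVP plus 2.8 kcal/mol, with a margin of 0.8 kcal/mol, that span's farthest reach from its median; what the margin covers is the shift's spread among the counted steps, not the error of either level. On this step: -18.6 kcal/mol plus 2.8 kcal/mol gives -15.8 kcal/mol; at ωB97M-V/def2-TZVP the calculation gives -16.2 kcal/mol, 0.4 kcal/mol away, inside the margin; a step beyond the span's end nearer the median can still lie inside the margin, which is the span's longer side.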